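How high is the barrier in this amide? That is the student's whole question, and the answer begins at the drawing: `c1c(C(C)(C)C)c(ccc1)O[CH2:6][C:2](=[O:5])[NH:1][c:3]1c(C)cc(O)cc1`.

Start in the middle of the molecule. N1 carries H1, the ring carbon C3 and the carbonyl carbon C2. C3 belongs to a benzene ring, with a methyl group on the ring atom beside it and a hydroxyl group on the ring atom opposite it. C2 carries O5 and the methylene carbon C6, and C6 leads through an ether oxygen to a second benzene ring, which holds a tert-butyl group on the atom next to that oxygen.

The motion is a turn around the carbon-nitrogen bond in an N-aryl amide. The axis is C2-N1, with O5 and C6 at its carbon end and C3 and H1 at its nitrogen end. Behind both geometries and energies stands OrbMol v2, a neural network potential.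

The drawing leaves several questions open. Which group faces O5 at each end of the turn? Where do the groups on N1 stand at the top? Does the turning bond stretch, and does N1 keep its shape? Do C2-O5 and C2-C6 respond? Does anything else turn?

Take the groups first. C3 and H1 trade places: C3 is on the side of O5 in the form it leaves, H1 in the form it reaches. The torsion angle O5-C2-N1-C3 moves from about 0° in the form it leaves to -60° at the saddle point and to about 180° in the form it reaches. The torsion angle O5-C2-N1-H1 runs from about 175° through 68° at the saddle point to about 0°. At the saddle point both groups on N1 lean toward O5, one on each face of the carbonyl plane.

Now the axis and its nitrogen. C2-N1 is 1.36 Å in the form it leaves, 1.44 Å at the saddle and 1.37 Å in the form it reaches. The sum of the three bond angles at N1 goes from 360° in the form it leaves to about 340° at the saddle and to 360° in the form it reaches.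

The carbon end comes next. C2-O5 comes to 1.20 Å in the transition structure, against 1.21 Å in the form it leaves and 1.21 Å in the form it reaches. C2-C6 runs from 1.53 Å in the form it leaves to 1.51 Å in the transition structure and to 1.53 Å in the form it reaches. The potential approximates ωB97M-V with def2-TZVPD. One further motion belongs to the picture: C3-N1 turns as well on the way.

Now for the student's answer. Gas-phase electronic energy is meant, measured from the starting form. The path crosses a saddle point 15.2 kcal/mol above the start. The barrier is that of one initial conformer. The end lies at 0.2 kcal/mol against the start, which counts as level. Just one of the two paths over the top was followed.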